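`CC(=O)[C:2]#[N+:9][O-:4].C1CC1[C:7]#[CH:5]`

Which bonds have to be made, and which broken, between the labelled atoms C2, C5, O4 and C7 in `CC(=O)[C:2]#[N+:9][O-:4].C1CC1[C:7]#[CH:5]>>CC(=O)[c:2]1[n:9][o:4][c:7](C2CC2)[cH:5]1`? As drawn, from left to right, this step is a 1,3-dipolar cycloaddition of a nitrile oxide to an alkyne.

What do you have on the left? The first molecule, `CC(=O)[C:2]#[N+:9][O-:4]`, is an acetyl nitrile oxide: C2 carries the acetyl group and is joined by a triple bond to N9, which bears the formal positive charge, and N9 is bonded to O4, which bears the formal negative charge. The second molecule, `[CH:5]#[C:7]C1CC1`, is cyclopropylacetylene, a terminal alkyne: C7 carries the cyclopropyl ring, C5 carries one hydrogen, and a triple bond joins C5 to C7.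

And on the right? The product, `CC(=O)[c:2]1[cH:5][c:7](C2CC2)[o:4][n:9]1`, is an isoxazole, a ring of five atoms in the order C2, N9, O4, C7, C5. Two bonds are new there: C2-C5 joins the nitrile oxide carbon to the alkyne carbon with the hydrogen, and O4-C7 joins the oxygen to the alkyne carbon with the cyclopropyl ring. Which bonds are gone? None breaks as drawn; drawn triple on the left, C2-N9 and C5-C7 stand as ring bonds on the right. The formal charges on N9 and O4 are gone.

One set of geometries, optimised at B3LYP-D3(BJ)/def2-SVP, serves both levels; a reaction energy is the difference between the separate, relaxed molecules of the two sides; the energies are electronic, in the gas phase. The reaction energy of this step is -86.6 kcal/mol at B3LYP-D3(BJ)/def2-SVP, -90.5 kcal/mol at ωB97M-V/def2-TZVP; that is a shift of -3.9 kcal/mol. In this class, with 231 steps counted, the median shift is -3.5 kcal/mol, with eight of ten between -4.5 kcal/mol and -2.6 kcal/mol; this step is among those counted and lies inside that span. As to a further step of the class, the estimate of the reaction energy at ωB97M-V/def2-TZVP is the value at B3LYP-D3(BJ)/def2-SVP less 3.5 kcal/mol, usually to within 1.0 kcal/mol, that span's farthest reach from its median; such a margin covers the move from one level to the other and says nothing of the error left at the second. This step by the rule: -86.6 kcal/mol less 3.5 kcal/mol comes to -90.1 kcal/mol; the value computed at ωB97M-V/def2-TZVP is -90.5 kcal/mol; the difference, 0.4 kcal/mol, is inside the margin.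

How often such an estimate holds was counted on some computed cases of the class; for further cases it may hold less often.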